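How high is the barrier of the step `CCC[C:2]#[N+:4][S-:9].c1cc([C:3]#[CH:7])co1>>CCC[c:2]1[n:4][s:9][cH:7][c:3]1-c1ccoc1`, and what does its transition state look like?

The forecaster saw only the structures, the bonds that change, the level and the medium, and it saw no number of the calculation. As drawn, from left to right, this step is a 1,3-dipolar cycloaddition of a nitrile sulfide to an alkyne. Partner A is `CCC[C:2]#[N+:4][S-:9]`, which bears C2, N4 and S9, and partner B is `[CH:7]#[C:3]c1ccoc1`, which bears C3 and C7. In partner A the propyl chain stands on C2, C2 is triple-bonded to N4, and N4 carries S9 at the far end of the chain. As drawn, N4 bears a positive and S9 a negative formal charge. In partner B the furan ring stands on C3, and C3 is triple-bonded to C7, which carries one hydrogen. Two new bonds form: C2-C3 and S9-C7. The two triple bonds C2-N4 and C3-C7 become ring bonds in the product. The drawn product holds a five-membered ring with one nitrogen and one sulfur, and the propyl chain and the furan ring stand on neighbouring ring carbons. Neither of these two groups is touched by the bond changes as drawn.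

The forecaster reasoned that the nitrile sulfide was a high-energy and reactive species. It expected the step to be fast. The forecaster judged the ring closure to be strongly exothermic, and it concluded that the transition state would come early. It pictured both new bonds at that point as still far from their final lengths. S9-C7 was expected to stand at the longer of the two forming distances, since a large, soft sulfur should interact usefully from a distance. The forecaster expected that difference to remain after allowing for the larger radius of sulfur. The forecaster concluded with one estimate for the barrier and one distance for each forming bond.

The calculation locates a saddle point with a single imaginary frequency of 393i cm-1. Along the path the bonds change in one stage. The carbon-carbon contact comes out with C2-C3 at 2.37 Å at the transition state; the forecast of 2.25 Å for C2-C3 came out 0.12 Å too short, which counts as a hit. For this new bond the path closes with C2-C3 at 1.45 Å at the product end of the path. At the sulfur end the optimised structure has S9-C7 at 2.58 Å at the transition state. The forecast of 2.55 Å for S9-C7 came out 0.03 Å too short, which counts as a hit. The finished ring then carries S9-C7 at 1.72 Å at the product end of the path. Against these final lengths, S9-C7 is slightly less stretched than C2-C3 at the transition state, so the guess that it would remain the longer after allowing for the radius of sulfur does not hold.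

The next question concerns the bonding at the saddle point. Charges are IAO charges and bond orders are Wiberg bond orders in the IAO basis, at B3LYP-D3(BJ)/def2-SVP. The optimised structure carries a bond order of 0.22 for C2-C3 at the transition state and a bond order of 0.29 for S9-C7. The two drawn triple bonds stand at a bond order of 2.22 for C2-N4 and a bond order of 2.54 for C3-C7. Measured against the whole change, C2-C3 has made 18% of its change in bond order, and S9-C7 has made 23% of its change in bond order. On the position of the saddle point along the path, the two forming bonds have made 21% of their change in bond order on average; the blind forecast that the transition state would be early holds: the transition state is early. The motion across the saddle point involves both contacts: C2-C3 makes up 75% of the stretching of the two forming bonds in the imaginary mode, and S9-C7 makes up 25% of the stretching of the two forming bonds in the imaginary mode.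

Charge moves between the molecules as well: partner A has given up 0.10 e of charge at the transition state, and partner B has taken up 0.10 e of charge at the transition state. The S9 terminus shows a charge of -0.15 e on S9 at the reactant end of the path and then a charge of 0.04 e on S9 at the transition state. At C3 the same comparison sets a charge of -0.05 e on C3 at the reactant end of the path beside a charge of -0.09 e on C3 at the transition state.

The frontier orbitals of the separated molecules come next. Partner A offers the HOMO of partner A at -5.7 eV at B3LYP-D3(BJ)/def2-SVP and the LUMO of partner A at -0.2 eV at B3LYP-D3(BJ)/def2-SVP. Partner B offers the HOMO of partner B at -6.4 eV at B3LYP-D3(BJ)/def2-SVP and the LUMO of partner B at -0.5 eV at B3LYP-D3(BJ)/def2-SVP. The gap from the HOMO of partner B to the LUMO of partner A at B3LYP-D3(BJ)/def2-SVP, 6.2 eV, is larger than the gap from the HOMO of partner A to the LUMO of partner B at B3LYP-D3(BJ)/def2-SVP, 5.1 eV.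

That leaves the energies. In what follows, energies are given in electronic energy at ωB97M-V/def2-TZVP//B3LYP-D3(BJ)/def2-SVP in the gas phase, unless something else is named, and a barrier is counted from the separated molecules. The step as a whole comes with a reaction energy of -83.9 kcal/mol in electronic energy between the separate, relaxed molecules of the two sides at ωB97M-V/def2-TZVP//B3LYP-D3(BJ)/def2-SVP in the gas phase. Reaching the saddle point means reshaping both molecules. The electronic distortion energy of partner B at B3LYP-D3(BJ)/def2-SVP in the gas phase, 9.7 kcal/mol, is smaller than that of partner A, 14.4 kcal/mol. The 14.4 kcal/mol of electronic energy to distort partner A, the 9.7 kcal/mol of electronic energy to distort partner B and the electronic interaction energy of -17.1 kcal/mol between them add up to the barrier of 7.0 kcal/mol in electronic energy above the separated molecules at B3LYP-D3(BJ)/def2-SVP in the gas phase. The answer to the question of height is a barrier in electronic energy above the separated molecules at ωB97M-V/def2-TZVP//B3LYP-D3(BJ)/def2-SVP in the gas phase that comes to 11.0 kcal/mol. The blind forecast of 14.0 kcal/mol for the barrier in electronic energy above the separated molecules at ωB97M-V/def2-TZVP//B3LYP-D3(BJ)/def2-SVP in the gas phase came out 3.0 kcal/mol too high.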